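A: The problem as set. One molecule, `O=CCCO`, gives three products in one step: `[CH:7](=[O:5])[CH2:2][CH2:4][OH:6]>>[O+:5]#[C-:7].[CH2:4]=[CH2:2].[OH2:6]`. How high is the barrier, and what is the reaction energy? On the convention: what follows is electronic energy at ωB97X-D3/def2-TZVP in the gas phase wherever nothing else is named, with each barrier counted from the reactant as the data set optimised it. The energies at ωB97X-D3/def2-TZVP are those of the data set of Grambow, Pattanaik and Green; the set checked that the motion of the imaginary mode fits the bonds that change and reports no path followed down from the saddle point; bond orders, charges and any energy named at B3LYP-D3(BJ)/def2-SVP are ours, on the data set's geometries.

B: Begin with the drawing. Which bonds change?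

A: The formyl carbon C7 carries H7 and the carbonyl oxygen O5, and it is bonded to C2. C2 is bonded to C4, which carries the hydroxyl oxygen O6. Between reactant and products, C7-H7 breaks, C2-C7 breaks and O6-C4 breaks. O6-H7 forms, which gives the water molecule. C4-C2 rises to a double bond. C7 and O5 remain as carbon monoxide, with C7-O5 rising to a triple bond.

B: And the shape of the saddle point?

A: The reacting atoms H7, C7, C2, C4 and O6 form a ring of five atoms.

B: What would one say about the height from the structures alone?

A: The forecaster reasoned that a ring of this size is tight and that the hydrogen transfer would be bent. It reasoned that C7 should take on carbene-like character, with only partial help expected from O5. The forecaster judged the hydroxyl group a poor leaving group. It thought that three strong bonds would be given up against one new bond and one pi bond. It also thought that nothing on the methylene carbons would spread the developing charges. A very high barrier was therefore expected.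

B: And the result?

A: The calculation gives a barrier of 76.0 kcal/mol in electronic energy at ωB97X-D3/def2-TZVP in the gas phase (above the reactant as the data set optimised it). On the height, the blind forecast of 72.0 kcal/mol for the barrier in electronic energy at ωB97X-D3/def2-TZVP in the gas phase (above the reactant as the data set optimised it) came out 4.0 kcal/mol too low.

B: Now the geometry. How stretched are the two heavy-atom bonds?

A: The forecaster expected the C2-C7 cleavage to be the further advanced of the two, since the formyl hydrogen leaves the same carbon. It expected O6 to be still partly held to C4 while it receives H7.

B: What are the reference lengths?

A: The calculation gives C2-C7 measuring 1.51 Å in the reactant as the data set optimised it and O6-C4 measuring 1.42 Å. The saddle point shows O6-H7 at 1.17 Å and C7-H7 at 1.41 Å and O6-C4 at 1.87 Å and C2-C7 at 1.90 Å at the transition state. For the carbon-carbon distance, the forecast of 2.15 Å for C2-C7 came out 0.25 Å too long. For the carbon-oxygen distance, the forecast of 1.95 Å for O6-C4 came out 0.08 Å too long, which counts as a hit.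

B: Lengths of unlike bonds are hard to set side by side. Are there bond orders?

A: Yes, with one note: bond orders are Wiberg bond orders in the IAO basis and charges are IAO charges, at B3LYP-D3(BJ)/def2-SVP on the data set's geometries. For the two heavy-atom bonds, the bond order of C2-C7 at the transition state, 0.55, is larger than that of O6-C4, 0.48. On this measure, the forecaster's guess that the C2-C7 cleavage would be the further advanced did not hold. For the hydrogen, O6-H7 and C7-H7 are about equally far along at the transition state. Over the whole ring, on average the four forming and breaking bonds stand at 51% of their change in bond order at the transition state, and the calculation gives a synchronicity of 0.96 at the transition state. As to position, this is a central transition state.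

B: That leaves the energy of the product side.

A: The three products were optimised in one structure. The calculation gives a reaction energy of 15.8 kcal/mol in electronic energy at ωB97X-D3/def2-TZVP in the gas phase (between the two sides as the data set optimised them). For the back reaction it gives a reverse barrier of 60.2 kcal/mol in electronic energy at ωB97X-D3/def2-TZVP in the gas phase (above the products as the data set optimised them together, as one complex).

Answer: a barrier of 76.0 kcal/mol in electronic energy at ωB97X-D3/def2-TZVP in the gas phase (above the reactant as the data set optimised it); a reaction energy of 15.8 kcal/mol in electronic energy at ωB97X-D3/def2-TZVP in the gas phase (between the two sides as the data set optimised them).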